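On seeing the two structures, the forecaster thought of a ketene adding across a carbon-carbon double bond. What has to be fixed before anything else is who is who: partner A is `O=[C:5]=[CH:8]Br`, which bears C5 and C8, and partner B is `[CH:2]1=[CH:7]C1`, which bears C2 and C7. The whole change is drawn as `O=[C:5]=[CH:8]Br.C1[CH:7]=[CH:2]1>>O=[C:5]1[C@H:8](Br)[C@H:2]2C[C@@H:7]12`. Two new bonds appear, C5-C7 and C8-C2, and a four-membered ring with a carbonyl group is fused onto the three-membered ring that was already there.

The forecaster reasoned that the central ketene carbon would be the electrophilic site. It expected the bond to that carbon to be partly made at the top of the barrier, while the bond from the terminal ketene carbon should still be long and weak there. The forecaster argued that the bromine would pull electron density out of the ketene and should make its central carbon more electrophilic. The forecaster judged that the ring alkene would be an unusually good nucleophile with a high-lying occupied orbital. Both points should, in the forecaster's view, make for an easy crossing when counted from the complex of the two molecules. The forecaster reasoned that a reaction releasing energy with so reactive a nucleophile should have its transition state near the start of the path.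

What must be known to test this? To begin with, the geometry at the saddle point. For the bond at the central ketene carbon, the optimised structure has C5-C7 measuring 1.87 Å at the transition state. On this distance, the forecast of 2.00 Å for C5-C7 is 0.13 Å longer than the calculated value and counts as a hit. And the other closure? There the same structure shows C8-C2 measuring 2.70 Å. The forecast of 2.75 Å for C8-C2 is 0.05 Å longer than the calculated value and counts as a hit.

Lengths alone do not tell how much bonding exists, and a scale is needed for that: the bond orders are of Wiberg's kind, in the IAO basis and the charges are IAO charges, at B3LYP-D3(BJ)/def2-SVP. On that scale, C5-C7 has covered 45% of the way to its product bond order at the transition state, and C8-C2 has covered 19% of the way to its product bond order. As a single figure for both, on average the two forming bonds stand at 32% of their change in bond order. Where on the path does the saddle point then lie? The blind forecast that the transition state would be early holds: the transition state is early.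

How high is the climb? An energy means nothing until its convention is stated: unless something else is named, an energy here is an electronic energy at ωB97X-D/def2-TZVP on geometries from B3LYP-D3(BJ)/def2-SVP in the gas phase, and a barrier is counted from the complex of the two partners. What the functional and basis do to the answer can be asked too, with the geometry left untouched. At the level of the geometry itself, the calculation gives a barrier in electronic energy above the complex of the two partners at B3LYP-D3(BJ)/def2-SVP in the gas phase that comes to 14.3 kcal/mol. A second functional yields a barrier in electronic energy above the complex of the two partners at M06-2X/6-31G(d)//B3LYP-D3(BJ)/def2-SVP in the gas phase that comes to 17.1 kcal/mol. The reference treatment of this text arrives at a barrier in electronic energy above the complex of the two partners at ωB97X-D/def2-TZVP//B3LYP-D3(BJ)/def2-SVP in the gas phase that comes to 18.5 kcal/mol. Against that number, the blind forecast of 10.0 kcal/mol for the barrier in electronic energy above the complex of the two partners at ωB97X-D/def2-TZVP//B3LYP-D3(BJ)/def2-SVP in the gas phase lies 8.5 kcal/mol under the calculated value.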